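`c1ccc([C:2]#[N+:6][CH2-:7])cc1.Brc1ccc([C:8]#[CH:5])cc1>>Brc1ccc([C:8]2=[CH:5][CH2:7][N:6]=[C:2]2c2ccccc2)cc1`

`c1ccc([C:2]#[N+:6][CH2-:7])cc1.Fc1c(F)c(F)c([C:8]#[CH:5])c(F)c1F>>Fc1c(F)c(F)c([C:8]2=[CH:5][CH2:7][N:6]=[C:2]2c2ccccc2)c(F)c1F`

Taken from left to right as drawn, each of the two reactions is a 1,3-dipolar cycloaddition of a nitrile ylide to an alkyne.

One group separates the two structures: the group on C8 is 4-bromophenyl in the 4-bromophenyl member and pentafluorophenyl in the pentafluorophenyl member. The left-hand side of each reaction holds two separate molecules. One is the nitrile ylide, with a phenyl group on C2, a positively charged N6 and a negatively charged methylene carbon C7. The other is a terminal alkyne, in which C8 is triply bonded to C5 and C5 bears a hydrogen. The right-hand side holds one uncharged molecule, with a five-membered ring of C2, C8, C5, C7 and N6. Two bonds are new in it: C2-C8 and C7-C5. No bond is drawn as broken. C8-C5 is triple on the left-hand side and double on the right-hand side, and the carbon-nitrogen bond at C2 is likewise triple on the left-hand side and double on the right-hand side. The formal charges on N6 and C7 are gone. The changed group sits directly on C8, one of the atoms whose bonds change: on an alkyne carbon on the left-hand side and on a ring carbon bonded to C2 on the right-hand side. In the 4-bromophenyl member the bromine stands further off, at the position of the benzene ring opposite the attachment to C8. In the pentafluorophenyl member, five fluorine atoms occupy the remaining positions of that ring, and two of them stand next to the attachment.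

For both members the reaction energy is taken between the separate, relaxed molecules of the two sides, right-hand side less left-hand side; the level B3LYP-D3(BJ)/def2-SVP and the gas phase are common to the four reaction energies; two reaction energies within 1.0 kcal/mol of each other are too close to call; otherwise the more negative one is named as the lower; the structures of reactants and products were optimised once, at B3LYP-D3(BJ)/def2-SVP, and their harmonic frequencies come from that level too; in the zero-point-corrected energy each molecule's electronic energy is raised by the zero-point energy of its harmonic vibrations.

The 4-bromophenyl member's reaction energy in electronic energy amounts to -91.2 kcal/mol, the pentafluorophenyl member's to -93.1 kcal/mol; the pentafluorophenyl member's reaction energy is the lower of the two, by 1.9 kcal/mol.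

For the reaction energy in the zero-point-corrected energy the calculation returns -85.8 kcal/mol for the 4-bromophenyl member and -87.8 kcal/mol for the pentafluorophenyl member, so that the pentafluorophenyl member lies 2.0 kcal/mol lower.

On paper, the pentafluorophenyl member's reaction forwards and the 4-bromophenyl member's backwards add up to an exchange, whose energy is the pentafluorophenyl member's reaction energy less the 4-bromophenyl member's.

As the kind of energy changes, the 4-bromophenyl member's reaction energy shifts by +5.4 kcal/mol, the pentafluorophenyl member's by +5.3 kcal/mol; that takes the difference from -1.9 kcal/mol to -2.0 kcal/mol: a change of 0.1 kcal/mol.

From 305 reactions of this class 330 pairs were formed and counted: a reaction energy shifts by 5.7 kcal/mol in the median, a difference by 0.1 kcal/mol (sizes only); eight in ten differences change by 0.5 kcal/mol at most; ranking is possible in electronic energy for 193 pairs: in the zero-point-corrected energy the ranking comes out the same in 187, opposite in none, too close to call in 6; the pairs counted for the class include this pair.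

For one more pair from the class, take the difference as it stands in electronic energy and use that value in the zero-point-corrected energy: eight pairs out of ten stay within 0.5 kcal/mol; the lower member stays the lower in 187 of 193 pairs that can be ranked; one reaction energy alone shifts by 5.7 kcal/mol in the median, at least double the 0.1 kcal/mol of a difference; whether the harmonic treatment is right in itself, these counts do not say.

For this pair the rule is off by 0.1 kcal/mol, a miss within the 0.5 kcal/mol that covers eight pairs in ten; the ranking is the same both times: the pentafluorophenyl member lies lower in electronic energy and in the zero-point-corrected energy.

How often such an estimate holds was counted on some computed cases of the class; for further cases it may hold less often.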